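The bonds to make and break, in `CCC[C:6](=[CH2:5])[O:7][B:4](C)C.[CH2:2]=[O:1]>>CCC[C:6]([CH2:5][CH2:2][O:1][B:4](C)C)=[O:7]`, are C5-C2 and B4-O1 (both new) and O7-B4 (gone). As drawn, from left to right, this step is an aldol addition of a boron enolate to an aldehyde over a ring of six in which boron passes from the enolate's oxygen to the aldehyde's. Left side first, two molecules. The enolate has C6 as its centre: a propyl chain, O7 and a double bond to C5 all sit on it, and C5 is a methylene end. O7 is the link to boron, and B4 carries two methyl groups besides. The partner is formaldehyde: C2 with two hydrogens, double-bonded to O1. Right side, one molecule, a ketone. Its carbonyl carbon is C6, with the propyl chain on one side and, on the other, two methylene groups in a row, C5 then C2, ending at O1. O1 carries B4 and its two methyl groups. C5-C6 drops to a single bond, C6-O7 rises to a double bond and O1-C2 drops to a single bond. Neither C5 nor C2 bears anything beyond its two hydrogens and its two heavy neighbours, and the product has no stereocentre. Boron has three neighbours on each side of the arrow, two methyl carbons and one oxygen. O7 ends up bonded to C6 alone. The comparison is of electronic energies in the gas phase; the geometries come from B3LYP-D3(BJ)/def2-SVP and stay the same at both levels; each reaction energy is taken between the separate, relaxed molecules of the two sides. This step's reaction energy reads -37.5 kcal/mol at B3LYP-D3(BJ)/def2-SVP and -32.3 kcal/mol at B3LYP-D3(BJ)/def2-TZVP; that is a shift of +5.2 kcal/mol. In this class, with 54 steps counted, the same change of level shifts the reaction energy by +4.9 kcal/mol in the median, by +3.9 kcal/mol to +5.6 kcal/mol in eight of ten; this step is among those counted and lies inside that span. For a further step in this class, its reaction energy at B3LYP-D3(BJ)/def2-SVP plus 4.9 kcal/mol stands for the one at B3LYP-D3(BJ)/def2-TZVP, usually to within 1.0 kcal/mol, that span's farthest reach from its median; the margin is on the shift between the two levels alone, not on how accurate either level is. Applied to this step, the rule turns -37.5 kcal/mol into -32.6 kcal/mol (plus 4.9 kcal/mol); the value computed at B3LYP-D3(BJ)/def2-TZVP is -32.3 kcal/mol; the two values lie 0.3 kcal/mol apart, inside the margin.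

How often such an estimate holds was counted on some computed cases of the class; for further cases it may hold less often.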